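Which bonds have to be made and broken in `[Cl:2][C:6][Cl:8].Br[C:7]#[CH:5]>>Br[C:7]1=[CH:5][C@:6]1([Cl:2])[Cl:8]`?

As drawn, from left to right, this step is an addition of a singlet carbene to an alkyne (a cyclopropene forms).

Two bonds have to be made, C6-C5 and C6-C7, both from the carbene carbon to the alkyne carbons, and no bond has to be broken as drawn. Dichlorocarbene, `[Cl:2][C:6][Cl:8]`, has one carbon, C6, bonded to the chlorine atoms Cl2 and Cl8 and to nothing else. Bromoacetylene, `[CH:5]#[C:7]Br`, is a chain of two carbons: C7 carries the bromine, C5 carries a hydrogen, and a triple bond joins them. The product, `[Cl:2][C:6]1([Cl:8])[CH:5]=[C:7]1Br`, is a single molecule with a three-membered ring. In that ring C5-C7 is a double bond. C6 has four bonds in the product: the two new ones and those to Cl2 and Cl8.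

The geometries come from B3LYP-D3(BJ)/def2-SVP and stay the same at both levels; the energies are electronic, in the gas phase; reaction energies are differences between the separate, relaxed molecules of the two sides. This step's reaction energy reads -69.0 kcal/mol at B3LYP/def2-SVP and -73.9 kcal/mol at B3LYP-D3(BJ)/def2-SVP: the reaction energy shifts by -4.9 kcal/mol. For this class (239 counted steps), the median shift is -4.7 kcal/mol, with eight of ten between -7.8 kcal/mol and -3.3 kcal/mol; among those counted, this step lies inside that span. On a further step of the class, the estimate of the reaction energy at B3LYP-D3(BJ)/def2-SVP is the value at B3LYP/def2-SVP less 4.7 kcal/mol, usually to within 3.1 kcal/mol, that span's farthest reach from its median; what the margin covers is the shift's spread among the counted steps, not the error of either level. Applied to this step, the rule turns -69.0 kcal/mol into -73.7 kcal/mol (less 4.7 kcal/mol), against -73.9 kcal/mol at B3LYP-D3(BJ)/def2-SVP; the difference, 0.2 kcal/mol, is inside the margin.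

How often such an estimate holds was counted on some computed cases of the class; for further cases it may hold less often.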